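`CN(C)C(=O)[C@H:8]1[CH2:1][C@@H:5]2[CH:3]=[CH:9][C@H:6]1[CH:11]=[CH:2]2`

C5-C1, C6-C8, C8-C1: which of these bonds have to be broken, and which has to be made, in `CN(C)C(=O)[C@H:8]1[CH2:1][C@@H:5]2[CH:3]=[CH:9][C@H:6]1[CH:11]=[CH:2]2>>CN(C)C(=O)[CH:8]=[CH2:1].[cH:5]1[cH:3][cH:9][cH:6][cH:11][cH:2]1`? The step drawn here, read from left to right, is a retro-Diels-Alder loss of an alkene from a bicyclooctadiene to an arene. Start with the reactant: what do you have on the left? Three bridges span two bridgehead carbons, C5 and C6, and each bridgehead bears one hydrogen. One bridge is the pair C3 and C9, joined by a double bond. Another is the pair C2 and C11, also joined by a double bond. The third is the saturated pair C1 and C8. Any two bridges close a six-membered ring, and you can count three such rings in the skeleton. C1 is a methylene carbon bonded to C5. C8 is bonded to C6 and bears one hydrogen and the dimethylamide group, attached through its carbonyl carbon. Each of the four alkene carbons bears one hydrogen.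

Now back to the opening question. C5-C1 breaks and C6-C8 breaks: two bonds go. C8-C1 rises to a double bond. And what of the ring that stays? C5-C3, C5-C2, C9-C6 and C6-C11 gain double-bond character, and C3-C9 and C11-C2, the double bonds of the reactant, become ring bonds of benzene. What is new on the right? You get a benzene ring made of C5, C3, C9, C6, C11 and C2, each bearing one hydrogen, and an alkene in which C1 is a terminal methylene and C8 bears one hydrogen and the dimethylamide group.

Barriers from the reactant at its lowest located minimum, in electronic energy, in the gas phase, on geometries optimised at B3LYP-D3(BJ)/def2-SVP. From B3LYP/def2-SVP to B3LYP-D3(BJ)/def2-SVP this step's barrier goes from 24.0 kcal/mol to 23.0 kcal/mol: by -1.0 kcal/mol. Over 78 steps of the class, computed alike, that change has a median of -1.0 kcal/mol; its middle eight tenths run from -1.5 kcal/mol to -0.8 kcal/mol: this step lies inside that span. In eight of ten or more of these steps the class's median, added to the barrier at B3LYP/def2-SVP, gave the barrier at B3LYP-D3(BJ)/def2-SVP to within 0.5 kcal/mol: on a next step of the class computed alike allow for that much. Held against this step: the sum, 23.0 kcal/mol, lies 0.0 kcal/mol from the barrier at B3LYP-D3(BJ)/def2-SVP, 23.0 kcal/mol: inside the allowance.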